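`CO[C:8]([O:7][C@H:9](c1ccccc1F)[CH:3]=[CH2:1])=[CH2:6]>>CO[C:8](=[O:7])[CH2:6][CH2:1]/[CH:3]=[CH:9]/c1ccccc1F`

`CO[C:8]([O:7][C@@H:9](C1CC1)[CH:3]=[CH2:1])=[CH2:6]>>CO[C:8](=[O:7])[CH2:6][CH2:1]/[CH:3]=[CH:9]/C1CC1`

Taken from left to right as drawn, the one reaction is a Claisen-type [3,3]-sigmatropic rearrangement of an allyl vinyl or allyl aryl ether, sulfide or amine and so is the other.

One group separates the two structures: the substituent on C9 is a 2-fluorophenyl ring in the 2-fluorophenyl member and a cyclopropyl ring in the cyclopropyl member. On the left-hand side of each reaction stands an open-chain ether with two carbon-carbon double bonds. O7 joins C9 to C8. C9 also bears C3, which is double-bonded to the terminal methylene carbon C1, and C8 bears a methoxy group and is double-bonded to the terminal methylene carbon C6. On the right-hand side stands a methyl ester, with C8 as its carbonyl carbon, a chain running from C8 through C6 and C1 to C3, and a trans double bond between C3 and C9.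

C6-C1 is the new bond on the right-hand side, and O7-C9 is gone. C8-O7 rises to a double bond and C9-C3 rises to a double bond, while C6-C8 drops to a single bond and C3-C1 drops to a single bond.

The changed group sits directly on C9, an atom whose bonds change, on both sides. On the left-hand side C9 holds it beside O7 and C3; on the right-hand side C9 holds it as a substituent on the double bond to C3. In the 2-fluorophenyl member the fluorine stands on a ring carbon adjacent to the ring carbon bonded to C9. In the cyclopropyl member C9 is bonded to one carbon of a three-membered ring.

Right-hand side less left-hand side, taken between the reactant and the product, each at its lowest located minimum: that is either member's reaction energy; which member has the lower, that is the more negative, reaction energy is said only for differences above 1.0 kcal/mol; neither the kind of energy nor the level changes: each number is an electronic reaction energy at B3LYP-D3(BJ)/def2-SVP; the four numbers rest on the structures optimised in the gas phase.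

The reaction energies in the gas phase are -38.8 kcal/mol (the 2-fluorophenyl member) and -36.7 kcal/mol (the cyclopropyl member): a difference of 2.1 kcal/mol, and the 2-fluorophenyl member lies lower.

The 2-fluorophenyl member's reaction energy in a conductor-like polarizable continuum model of toluene amounts to -39.3 kcal/mol, the cyclopropyl member's to -37.4 kcal/mol; the two differ by 1.9 kcal/mol, with the 2-fluorophenyl member the lower.

The cyclopropyl member's reaction energy less the 2-fluorophenyl member's equals the energy of an exchange on paper, in which the cyclopropyl member's reaction runs forwards and the 2-fluorophenyl member's backwards.

Between the gas phase and the conductor-like model of toluene the shifts in reaction energy are -0.5 kcal/mol for the 2-fluorophenyl member, -0.7 kcal/mol for the cyclopropyl member; the difference between the two changes by 0.2 kcal/mol, from +2.1 kcal/mol to +1.9 kcal/mol.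

For 1,477 pairs from 1,515 reactions of the class, the median sizes are 0.6 kcal/mol for the shift of a reaction energy and 0.3 kcal/mol for the change of a difference; in eight pairs out of ten the change stays at 0.6 kcal/mol or less; for the 1,083 pairs that can be ranked in the gas phase, the ranking in the conductor-like model of toluene is the same in 1,015, reversed in none and too close to call in 68; this pair was itself counted.

If the pair is a new one of this class, take the difference as it stands in the gas phase and use that value in the conductor-like model of toluene: eight pairs out of ten stay within 0.6 kcal/mol; the lower member stays the lower in 1,015 of 1,083 pairs that can be ranked; one reaction energy alone shifts by 0.6 kcal/mol in the median, at least double the 0.3 kcal/mol of a difference; what is measured is the change of medium, not the error of the continuum model.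

Held against that rule, this pair's difference changes by 0.2 kcal/mol, within the rule's 0.6 kcal/mol; in the gas phase as in the conductor-like model of toluene, the lower reaction energy belongs to the 2-fluorophenyl member.

How often such an estimate holds was counted on some computed cases of the class; for further cases it may hold less often.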